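`C[Si](C)(C)O[CH2:3][C:4][N:6](C)C`

The bond we have to make is H3-C4 and the bond we have to break is H3-C3, and both stand on the board in the drawn reaction `C[Si](C)(C)O[CH2:3][C:4][N:6](C)C>>C[Si](C)(C)O/[CH:3]=[CH:4]\[N:6](C)C`. Let us read the two sides slowly, atom by atom. On the left, C3 carries two hydrogens, H3 among them, and an oxygen that bears the trimethylsilyl group. Its neighbour C4 has no hydrogen at all and two bonds as drawn, one to C3 and one to N6. On the right, the former H3 stands on C4, while C3 keeps its oxygen and one hydrogen. Let us count the hydrogens once more: C3 has two on the left and one on the right, and C4 has none on the left and one on the right. So one hydrogen passes between two neighbouring carbons. C3-C4 rises to a double bond. N6 carries its two methyl groups on both sides, and the trimethylsilyl group stays on its oxygen on both sides. The step drawn here, read from left to right, is a 1,2-shift of hydrogen in a singlet carbene.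

We need two conventions on the board as well. Energies are given in electronic energy at B3LYP-D3(BJ)/def2-SVP in the gas phase, unless something else is named, and a barrier is counted from the minimum at the reactant end of the path. By bond order is meant the Wiberg bond order in the IAO basis, by charge the IAO charge.

We have some things to ask along the way, and we ask each one at the place where we reach it. We keep our eyes on H3, between C3 and C4: at 3% of the stretch of the path in which the bonds change the electronic energy at B3LYP-D3(BJ)/def2-SVP in the gas phase is 5.5 kcal/mol above the minimum at the reactant end of the path, with H3-C4 at 1.80 Å (bond order 0.06), H3-C3 at 1.13 Å (0.85).

Where does the transition state lie? The transition state lies at 49% of the stretch of the path in which the bonds change. How high does it stand? The climb comes out as a barrier in electronic energy above the minimum at the reactant end of the path at B3LYP-D3(BJ)/def2-SVP in the gas phase that comes to 22.5 kcal/mol, and beside it stands a barrier in electronic energy above the minimum at the reactant end of the path at ωB97M-V/def2-TZVP//B3LYP-D3(BJ)/def2-SVP in the gas phase that comes to 24.5 kcal/mol. How far have the bond changes come at this saddle point? Judged by how far the bond changes have come at the transition state, 48% on average (under 40% early, over 60% late), the transition state is central; the per cent of the stretch says where it lies on the way, which is another measure. The path has a single stage.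

Now we turn to C4 and to H3-C4, and we keep H3-C3 in view beside it: at 98% of the stretch of the path in which the bonds change the electronic energy at B3LYP-D3(BJ)/def2-SVP in the gas phase is 6.2 kcal/mol below the minimum at the reactant end of the path, with H3-C4 at 1.13 Å (bond order 0.88), H3-C3 at 1.79 Å (0.05). At 98% of that stretch the path is not yet at its end: the energy there lies 27.5 kcal/mol above the minimum at the product end of the path. The step as a whole comes out with a reaction energy in electronic energy between the minima at the two ends of the path at B3LYP-D3(BJ)/def2-SVP in the gas phase that comes to -33.7 kcal/mol.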